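Which carbon of the nitroalkene ends up bonded to which terminus of the bromodiene, and how high is the barrier for each way of joining them?

Let us draw the two partners. The diene is `Br[C:2]([CH:6]=[CH2:8])=[CH2:3]`: the bromine sits on C2, C3 is the methylene end next to it, and C8 is the methylene end beyond C6. The alkene is `O=[N+]([O-])[CH:5]=[CH2:9]`: the nitro group sits on C5, and C9 is the unsubstituted end. Two new carbon-carbon bonds close a ring of six atoms, and the fork lies in the pairing of the ends.

In the para pairing C8-C5 forms and C3-C9 forms, as in `Br[C:2]([CH:6]=[CH2:8])=[CH2:3].O=[N+]([O-])[CH:5]=[CH2:9]>>O=[N+]([O-])[C@H:5]1[CH2:8][CH:6]=[C:2](Br)[CH2:3][CH2:9]1`. In the meta pairing C8-C9 forms and C3-C5 forms, as in `Br[C:2]([CH:6]=[CH2:8])=[CH2:3].O=[N+]([O-])[CH:5]=[CH2:9]>>O=[N+]([O-])[C@H:5]1[CH2:3][C:2](Br)=[CH:6][CH2:8][CH2:9]1`. In every case C6-C2 rises to a double bond, while C8-C6 drops to a single bond; C2-C3 and C5-C9 drop to single bonds as well. Each pairing comes in an exo and an endo approach, which gives us four paths: exo para, endo para, exo meta, endo meta. The exo para product is drawn as `O=[N+]([O-])[C@H]1CC=C(Br)CC1` and the endo para product as `O=[N+]([O-])[C@@H]1CC=C(Br)CC1`; these are mirror images, and each path gives both enantiomers.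

Our questions are these. How long are the two forming bonds at each saddle point? Which of them has come further? Where along the path does each saddle point lie? And how high is each barrier from the common zero?

We begin with geometry. A word on conventions: the bond orders are of Wiberg's kind, in the IAO basis and the charges are IAO charges, at B3LYP-D3(BJ)/def2-SVP. For exo para, C8-C5 at the transition state of the exo para path, 2.49 Å, is longer than C3-C9, 2.09 Å, and at the transition state of the exo para path, C3-C9 is further along than C8-C5. Turning to endo para, C8-C5 at the transition state of the endo para path, 2.46 Å, is longer than C3-C9, 2.12 Å, and C3-C9 is further along than C8-C5 at the transition state of the endo para path. Now the other pairing. For exo meta, C8-C9 at the transition state of the exo meta path, 2.14 Å, is shorter than C3-C5, 2.41 Å. For endo meta, C3-C5 at the transition state of the endo meta path, 2.39 Å, is longer than C8-C9, 2.16 Å. As for the position of the saddle points, the transition state is early in all four paths.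

What do the charges on the alkene carbons look like? The exo para saddle point carries a charge of -0.12 e on C5 at the transition state of the exo para path and a charge of -0.24 e on C9. The exo meta saddle point carries a charge of -0.11 e on C5 at the transition state of the exo meta path and a charge of -0.25 e on C9.

Now we need energies, and the convention comes with them: barriers are counted from the separated molecules; unless something else is named they are given in electronic energy, in the gas phase, at ωB97M-V/def2-TZVP//B3LYP-D3(BJ)/def2-SVP. The exo para path has a 15.2 kcal/mol barrier in electronic energy above the separated molecules at ωB97M-V/def2-TZVP//B3LYP-D3(BJ)/def2-SVP in the gas phase on the exo para path. The endo para path shows a 15.4 kcal/mol barrier in electronic energy above the separated molecules at ωB97M-V/def2-TZVP//B3LYP-D3(BJ)/def2-SVP in the gas phase on the endo para path. The exo meta path comes to a 16.0 kcal/mol barrier in electronic energy above the separated molecules at ωB97M-V/def2-TZVP//B3LYP-D3(BJ)/def2-SVP in the gas phase on the exo meta path. The endo meta path has a 16.4 kcal/mol barrier in electronic energy above the separated molecules at ωB97M-V/def2-TZVP//B3LYP-D3(BJ)/def2-SVP in the gas phase on the endo meta path. Across the four we find a range of 1.2 kcal/mol between the lowest and the highest value of the barrier in electronic energy above the separated molecules at ωB97M-V/def2-TZVP//B3LYP-D3(BJ)/def2-SVP in the gas phase in the series.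

How do the products compare? The calculation places them in rising order of the reaction energy in electronic energy between the separate, relaxed molecules of the two sides at ωB97M-V/def2-TZVP//B3LYP-D3(BJ)/def2-SVP in the gas phase: the endo para path, -51.7 kcal/mol, and the exo para path, -51.7 kcal/mol, and the endo meta path, -51.4 kcal/mol, and the exo meta path, -51.4 kcal/mol, about the same.

What do the barriers look like at the level of the geometries themselves? There the exo para path has a 7.9 kcal/mol barrier in electronic energy above the separated molecules at B3LYP-D3(BJ)/def2-SVP in the gas phase on the exo para path, and the endo meta path has a 9.4 kcal/mol barrier in electronic energy above the separated molecules at B3LYP-D3(BJ)/def2-SVP in the gas phase on the endo meta path.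

That leaves the verdict. Between pairings, the barrier in electronic energy above the separated molecules at ωB97M-V/def2-TZVP//B3LYP-D3(BJ)/def2-SVP in the gas phase of the exo meta path and that of the exo para path lie 0.8 kcal/mol apart, which counts as about the same. Going across both choices, from the exo para path to the endo meta path the barrier in electronic energy above the separated molecules at ωB97M-V/def2-TZVP//B3LYP-D3(BJ)/def2-SVP in the gas phase goes up by 1.2 kcal/mol, from 15.2 kcal/mol to 16.4 kcal/mol. Within the para pair, the barrier in electronic energy above the separated molecules at ωB97M-V/def2-TZVP//B3LYP-D3(BJ)/def2-SVP in the gas phase of the endo para path and that of the exo para path lie 0.2 kcal/mol apart, which counts as about the same. On the computed barriers, the exo para path and the endo para path lie too close to name a winner.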